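In `CO/[CH:2]=[CH:4]/COC/[CH:3]=[CH:7]/[CH:8]=[CH2:1]>>CO[C@H:2]1[CH2:1][CH:8]=[CH:7][C@@H:3]2COC[C@@H:4]21` the bonds to be made are C1-C2 and C3-C4, and the bonds that change their order are C1-C8, C8-C7, C7-C3 and C2-C4. The step drawn here, read from left to right, is an intramolecular Diels-Alder reaction.

What is the starting material? It is one open chain, with both reacting units in the same molecule. At one end stands a methoxy group, whose oxygen is bonded to C2. C2 is double-bonded to C4. From C4 a link of three atoms, a methylene, an ether oxygen and a second methylene, runs to C3. C3 is double-bonded to C7, C7 is singly bonded to C8, and C8 is double-bonded to C1, the methylene end of the chain.

Which atoms make up which unit? C3, C7, C8 and C1 make up the diene, and C2 and C4 make up the double bond that meets it.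

What do the reacting atoms carry? C1 bears two hydrogens and no other group. C8 and C7 bear one hydrogen each. C3 bears one hydrogen and a methylene of the link. C4 bears one hydrogen and the other methylene of the link. C2 bears one hydrogen and the methoxy oxygen. Both double bonds beside the link are drawn trans: across C2-C4 the methoxy group stands trans to the link, and across C3-C7 the link stands trans to the rest of the diene.

What happens to each bond as drawn? C1-C2 is a new bond between the methylene end and the carbon with the methoxy group. C3-C4 is a new bond between the two carbons that carry the link. C1-C8, C7-C3 and C2-C4 each drop to a single bond, and C8-C7 rises to a double bond. No bond is broken outright.

What does the product look like? It holds a six-membered ring of the carbons C1, C2, C4, C3, C7 and C8, with its one double bond at C8-C7. A five-membered ring, made up of C3, C4 and the three atoms of the link, shares the C3-C4 bond with it. The methoxy group stays on C2, a ring carbon between C1 and C4, and C2, C3 and C4 are drawn as stereocentres.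

How far a bond has come means the share that it has made of its change in Wiberg bond order between the path's two ends; energies are electronic, at B3LYP-D3(BJ)/def2-SVP, in the gas phase, counted from the minimum at the reactant end of the path. The barrier comes to 25.0 kcal/mol, the reaction energy to -33.8 kcal/mol. At the saddle point C1-C2 measures 2.24 Å (bond order 0.36) and C3-C4 measures 2.20 Å (bond order 0.38).

On the mean the two forming bonds have come 37% of their way at the saddle point; the 166 steps of its class computed alike show a median of 35%, eight of ten between 33% and 38%: this step lies at the upper edge of that span. Up to a reaction energy of -36.3 kcal/mol, their median, these steps make up the more downhill half, with saddle points at a median of 34%; the other half at 37%: in this class the bonds have come less far at the saddle points of the more downhill steps; this step is of the less downhill half. Over 87 classes computed alike the classes' saddle points lie at a median of 27% in the most downhill third of the classes, by their median reaction energies (-107.9 kcal/mol to -31.5 kcal/mol), of 39% in the middle third and of 51% in the third at the uphill end (-9.5 kcal/mol to +39.7 kcal/mol); this step's class, at -36.3 kcal/mol, stands in the first third; for related steps textbooks know this direction, the more downhill the earlier the saddle point, as the Hammond postulate.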